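Bonds to settle in `CC(C)[C:9]([CH-:10][N+:2]#[C:3]C)=[C:4](C)[CH3:1]>>CC(C)/[C:9](=[CH:10]/[N:2]=[CH:3]/C)[C:4](C)=[CH2:1]`: H1-C3 has to be made and H1-C1 has to be broken. As drawn, from left to right, this step is a [1,6] shift of hydrogen from a methyl group, cis to the dipole on the far carbon of the vinyl group, to the nitrile carbon of a C-vinyl nitrile ylide, giving a 2-azatriene. Now the reactant, atom by atom, for my own later use. C1 is a methyl carbon carrying H1 and bonded to C4. C4 also bears a second methyl group and is doubly bonded to C9. C9 bears an isopropyl group and is bonded to C10, which has one hydrogen and the formal negative charge. C10 is bonded to N2, which has the formal positive charge and a triple bond to C3. C3 bears a methyl group. The chain between the two ends of the shift runs C1, C4, C9, C10, N2, C3: six atoms. Along that chain C1-C4 rises to a double bond, C4-C9 drops to a single bond, and C9-C10 rises to a double bond. In the product `[CH2:1]=[C:4](C)/[C:9](=[CH:10]\[N:2]=[CH:3]\C)C(C)C` the formal charges on C10 and N2 are gone, C1 is a methylene end, and C3 bears the former H1, its methyl group and a double bond to N2. Gas phase, electronic energies, barriers from the reactant at its lowest located minimum; the geometries come from B3LYP-D3(BJ)/def2-SVP. The barrier of this step: 14.2 kcal/mol at M06-2X/def2-TZVP; 13.7 kcal/mol at ωB97M-V/def2-TZVP; the move, -0.5 kcal/mol. In its class the 166 steps computed alike have a median move of -1.0 kcal/mol; between -1.5 kcal/mol and -0.7 kcal/mol fall eight of ten moves: this step lies over the upper end of that span. On a next step computed alike the M06-2X/def2-TZVP barrier and the class's median together estimate the barrier that ωB97M-V/def2-TZVP would give, allowance 0.5 kcal/mol: in the class itself that held for eight of ten or more of the steps. With no median added, this step's two barriers, 14.2 kcal/mol and 13.7 kcal/mol, are 0.5 kcal/mol apart; with the median added the sum reads 13.2 kcal/mol and misses by 0.5 kcal/mol: within the allowance; the allowance is the longer of the span's two sides from the median, so a step beyond the end nearer the median can still lie within the allowance. This step is itself among the 166 steps counted.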